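Student: Which bonds have to be made and broken in `[CH:8]#[N+:2][O-:5].COC[C:7](C(=O)OC)=[CH2:4]>>COC[C@@:7]1(C(=O)OC)[O:5][N:2]=[CH:8][CH2:4]1`, and how high is the barrier of this step?

Tutor: Two bonds have to be made: C8-C4 forms and O5-C7 forms. No bond breaks outright as drawn, but the multiple bonds change: C8-N2 drops from a triple to a double bond, and C4-C7 drops to a single bond. Now take the partners one at a time, reading the labels. The small one is the nitrile oxide, a chain of three heavy atoms. C8 carries one hydrogen and is joined to N2, N2 bears a formal plus charge, and O5 at the other end bears a formal minus charge. The second partner is an alkene with two different ends. C4 is a bare methylene end, with two hydrogens and no substituent. C7 carries both substituents, a methoxymethyl group and a methyl ester group.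

See how the ends pair up. The chain offers C8 and O5, and the double bond offers C4 and C7. In the product as drawn, C8 is tied to the methylene carbon C4, and O5 is tied to the substituted carbon C7. So the oxygen ends up on the carbon that holds the ester group. Go round the product: C7, O5, N2, C8, C4 and back to C7, so a five-membered ring closes. That ring holds one double bond, between N2 and C8, and C8 keeps its hydrogen. The product is drawn with no formal charges at all. C7 now has four different neighbours, O5, C4, the ester carbon and the methoxymethyl carbon, so it is a stereocentre, and the product is drawn as one configuration. At the saddle point the reacting atoms form a ring of five atoms, and the ester carbonyl group lies s-cis to the reacting C4-C7 double bond.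

Each number in a solvent rests on single points at the gas-phase geometries, in electronic energy at B3LYP-D3(BJ)/def2-SVP, and is set against the gas phase; the barrier is counted from the complex of the two partners; up to 0.5 kcal/mol counts as about the same. The calculation finds for this step a barrier of 12.9 kcal/mol in the gas phase. In acetonitrile the conductor-like model lowers the barrier by 0.3 kcal/mol and SMD lowers it by 0.7 kcal/mol: the first counts as about the same as in the gas phase. In toluene the conductor-like model lowers the barrier by 0.1 kcal/mol and SMD lowers it by 0.2 kcal/mol: both count as about the same as in the gas phase. In the conductor-like model the barrier comes out about the same in acetonitrile and in toluene: 0.2 kcal/mol apart. Charges are IAO charges. The labelled atoms are C8, N2 and O5 of the three-atom chain and C4 and C7 of the alkene; at them C8-C4 and O5-C7 form, C8-N2 drops from a triple to a double bond, and C4-C7 drops to a single bond. At the transition state the labelled atoms bear 0.21 e less charge, signs aside, than at the reactant end of the path. Of every 100 steps computed alike whose labelled atoms bear over 0.10 e less charge, signs aside, at the transition state, acetonitrile in the conductor-like model lowers the barrier in 31, leaves it about the same in 36 and raises it in 33: this step is one of the 36 with about the same barrier; in SMD acetonitrile lowers this step's barrier.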